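Let us start with what both routes have in common. On the board we have the same two molecules, `Cl[C:4]#[N+:3][N-:8]c1ccccc1` and `Br[C:7]#[CH:1]`. One carries a chlorine on C4 and a phenyl ring on N8, with N3 between them, and as drawn N3 has a formal positive charge and N8 a formal negative charge. The other is an alkyne with a bromine on C7 and a hydrogen on C1. Whichever way these two meet, C4 and N8 are the ends that bond to the alkyne carbons, and the product holds a ring of five atoms: C4, N3, N8 and the two alkyne carbons. In both products the chlorine stays on C4 and the phenyl ring stays on N8.

The fork lies in which alkyne carbon goes to which end. On the substituted carbon at nitrogen path, `Cl[C:4]#[N+:3][N-:8]c1ccccc1.Br[C:7]#[CH:1]>>Cl[c:4]1[n:3][n:8](-c2ccccc2)[c:7](Br)[cH:1]1`, C4-C1 and N8-C7 form, and the carbon with the bromine ends up joined to N8. On the substituted carbon at carbon path, `Cl[C:4]#[N+:3][N-:8]c1ccccc1.Br[C:7]#[CH:1]>>Cl[c:4]1[n:3][n:8](-c2ccccc2)[cH:1][c:7]1Br`, C4-C7 and N8-C1 form, and the carbon with the bromine ends up joined to C4. Two bonds form on each path, and the two products carry the same atoms in a different arrangement around the ring.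

We have two questions on the board now. How high is the barrier on each path, and do the two stand apart? And how do the two new bonds share the work at each transition state?

Let us take the substituted carbon at nitrogen path. At its transition state the reacting atoms form a ring of five atoms, and the optimised structure has 2.36 Å for C4-C1 and 2.63 Å for N8-C7 at the transition state of the substituted carbon at nitrogen path. How far have those bonds come? Here bond orders are Wiberg bond orders in the IAO basis, at B3LYP-D3(BJ)/def2-SVP, and the two forming bonds have made 12% of their change in bond order on average at the transition state of the substituted carbon at nitrogen path.

Now we turn to the substituted carbon at carbon path, where the reacting atoms again form a ring of five atoms. The calculation has 2.39 Å for C4-C7 and 2.53 Å for N8-C1 at the transition state of the substituted carbon at carbon path, and the two forming bonds have made 13% of their change in bond order on average.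

Next we write down the energies. Unless something else is named, barriers are counted from the separated molecules and given in electronic energy, in the gas phase, at ωB97M-V/def2-TZVP//B3LYP-D3(BJ)/def2-SVP. Each path has its barrier, and the barrier in electronic energy above the separated molecules at ωB97M-V/def2-TZVP//B3LYP-D3(BJ)/def2-SVP in the gas phase on the substituted carbon at carbon path, 6.0 kcal/mol, and that on the substituted carbon at nitrogen path, 5.5 kcal/mol, are about the same. Placed against each other, the barrier in electronic energy above the separated molecules at ωB97M-V/def2-TZVP//B3LYP-D3(BJ)/def2-SVP in the gas phase of the substituted carbon at nitrogen path and that of the substituted carbon at carbon path lie 0.5 kcal/mol apart, which counts as about the same. The substituted carbon at nitrogen path and the substituted carbon at carbon path lie too close to name a winner.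

What about the transition states themselves? Where do they stand along the paths? The transition state is early in both paths. Do the forming bonds differ in the share of change they have made? The mean share of their change in bond order that the two forming bonds have made at the transition state of the substituted carbon at carbon path, 13%, and that at the transition state of the substituted carbon at nitrogen path, 12%, are about the same. How evenly do the two new bonds move on each path? The synchronicity at the transition state of the substituted carbon at nitrogen path, 0.80, is smaller than that at the transition state of the substituted carbon at carbon path, 0.88. C4-C7 and N8-C1 are about equally far along at the transition state of the substituted carbon at carbon path.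

What happens between the starting molecules and each product? The reaction energy in electronic energy between the separate, relaxed molecules of the two sides at ωB97M-V/def2-TZVP//B3LYP-D3(BJ)/def2-SVP in the gas phase on the substituted carbon at carbon path, -120.5 kcal/mol, is lower than that on the substituted carbon at nitrogen path, -119.1 kcal/mol.

How far does the gap in barriers hang on the method? The barrier in electronic energy above the separated molecules at B3LYP-D3(BJ)/def2-SVP in the gas phase on the substituted carbon at carbon path, 2.3 kcal/mol, and that on the substituted carbon at nitrogen path, 1.4 kcal/mol, are about the same.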